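I start from the drawing: `C=CC[N:6]=[N+:5]=[N-:8].COC(=O)C[C:3]#[CH:4]>>C=CC[n:6]1[n:5][n:8][cH:4][c:3]1CC(=O)OC`. N6 carries the allyl group. Its neighbour N5 is the middle nitrogen of the azide, with the formal positive charge, and N8 is the terminal nitrogen, with the formal negative charge. On the alkyne, C4 is the end carbon and carries a hydrogen. C3 carries a methylene group, and that methylene is joined to the methyl ester group. On the right side N6 is bonded to C3 and N8 to C4. So two bonds form, N6-C3 and N8-C4, and a ring of five atoms closes in the product: N6, N5, N8, C4, C3. The allyl group's carbon-carbon double bond stands on both sides as drawn.

The step drawn here, read from left to right, is a 1,3-dipolar cycloaddition of an azide to an alkyne.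

Now I fix the structures. The saddle point and the minima on both sides were optimised at B3LYP-D3(BJ)/def2-SVP, and every other level here is a single point on those structures. Unless the sentence names something else, read every energy as electronic energy at B3LYP-D3(BJ)/def2-SVP in the gas phase and every barrier as measured from the separated molecules.

Two questions are open. How high is the barrier at each level? How far does each value lie from the value at the level of the geometry?

I begin at home. The calculation puts the step at a barrier of 9.3 kcal/mol above the separated molecules, in electronic energy at B3LYP-D3(BJ)/def2-SVP in the gas phase. Between the two sides of the reaction stands a reaction energy that comes to -79.1 kcal/mol between the separate, relaxed molecules of the two sides, in electronic energy at B3LYP-D3(BJ)/def2-SVP in the gas phase.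

Now I keep the one functional and change the basis set. The step then has a barrier of 8.3 kcal/mol above the separated molecules, in electronic energy at B3LYP-D3(BJ)/6-31G(d)//B3LYP-D3(BJ)/def2-SVP in the gas phase. Its two sides are separated by a reaction energy that comes to -80.4 kcal/mol between the separate, relaxed molecules of the two sides, in electronic energy at B3LYP-D3(BJ)/6-31G(d)//B3LYP-D3(BJ)/def2-SVP in the gas phase. With B3LYP-D3(BJ)/def2-SVP as the reference, B3LYP-D3(BJ)/6-31G(d)//B3LYP-D3(BJ)/def2-SVP moves the barrier, counted from the separated molecules, by no more than 1.0 kcal/mol, in electronic energy in the gas phase: the two values count as about the same.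

One basis set remains on this functional. Here I read a barrier of 14.7 kcal/mol above the separated molecules, in electronic energy at B3LYP-D3(BJ)/def2-TZVP//B3LYP-D3(BJ)/def2-SVP in the gas phase. For the whole step I read a reaction energy that comes to -70.0 kcal/mol between the separate, relaxed molecules of the two sides, in electronic energy at B3LYP-D3(BJ)/def2-TZVP//B3LYP-D3(BJ)/def2-SVP in the gas phase. With B3LYP-D3(BJ)/def2-SVP as the reference, B3LYP-D3(BJ)/def2-TZVP//B3LYP-D3(BJ)/def2-SVP gives a barrier, counted from the separated molecules, that is 5.4 kcal/mol higher, in electronic energy in the gas phase.

I move on to the two levels with functionals of their own. One of them brings a new basis set as well. That single point yields a barrier of 16.3 kcal/mol above the separated molecules, in electronic energy at M06-2X/6-311+G(d,p)//B3LYP-D3(BJ)/def2-SVP in the gas phase. Across the step it yields a reaction energy that comes to -77.2 kcal/mol between the separate, relaxed molecules of the two sides, in electronic energy at M06-2X/6-311+G(d,p)//B3LYP-D3(BJ)/def2-SVP in the gas phase. With B3LYP-D3(BJ)/def2-SVP as the reference, M06-2X/6-311+G(d,p)//B3LYP-D3(BJ)/def2-SVP gives a barrier, counted from the separated molecules, that is 7.0 kcal/mol higher, in electronic energy in the gas phase.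

The last level returns to the basis set of the geometry. The saddle point there lies at a barrier of 13.6 kcal/mol above the separated molecules, in electronic energy at ωB97X-D/def2-SVP//B3LYP-D3(BJ)/def2-SVP in the gas phase. The product side comes with a reaction energy that comes to -85.8 kcal/mol between the separate, relaxed molecules of the two sides, in electronic energy at ωB97X-D/def2-SVP//B3LYP-D3(BJ)/def2-SVP in the gas phase. With B3LYP-D3(BJ)/def2-SVP as the reference, ωB97X-D/def2-SVP//B3LYP-D3(BJ)/def2-SVP gives a barrier, counted from the separated molecules, that is 4.3 kcal/mol higher, in electronic energy in the gas phase.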